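`[RhH:5]<-1(<-[CH2:3]=[CH:2]1Cn1cc(cc1)N1C[C@H](CNC)OC1=O)(<-[C-]#[O+])(<-[C-:4]#[O+])<-[P](C1CCCCC1)(C1CCCCC1)C1CCCCC1>>[Rh:5](<-[P](C1CCCCC1)(C1CCCCC1)C1CCCCC1)([C@H:2]([CH3:3])Cn1cc(N2C[C@@H](OC2=O)CNC)cc1)(<-[C-:4]#[O+])<-[C-]#[O+]`

In the drawing C3-H5 forms while Rh5-H5 and Rh5-C3 break. As drawn, the step is an insertion of an alkene into a rhodium-hydrogen bond that gives the branched alkyl. An arrow in the drawing shows a ligand atom that lends electrons to the metal, and arrows from neighbouring carbons stand together for one side-on hold. The origin of both energies and geometries is a neural network potential named OrbMol v2. In the starting complex Rh5 carries tricyclohexylphosphine and two carbon monoxide ligands. Rh5 also carries H5 and the side-on alkene C2-C3, and C2 bears a methylene leading to the nitrogen of a pyrrole ring, which in turn carries an oxazolidinone ring with a methylaminomethyl arm. The alkene starts turned across the bond from Rh5 to H5 and must line up on the way.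

The forecaster, given the drawing, the type of step and a note on the start and no number, took the metal as electronically filled, with a strongly donating, very bulky phosphine and strongly accepting carbonyls. It charged a cost for turning the alkene but judged it mild, as the carbonyls shared the metal's electrons and the alkene was held only fairly tightly. The migration itself it thought easy on rhodium, with a mobile hydride, yet the branched path put the substituted C2 beside the phosphine and the pendant arm added strain, and these pushed its barrier upward. For the product it pictured a square-planar secondary alkyl, perhaps with a weak agostic contact from the new methyl group. A new bond C3-H5 weighed against the lost alkene donation and a hindered alkyl, and it settled on a slightly downhill step. The saddle it imagined as tight and somewhat early, with Rh5-H5 stretched only a little and C3-H5 still long.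

OrbMol v2 approximates ωB97M-V/def2-TZVPD, and a small network taught at this level on similar steps corrected the electronic energies. Electronic energies hold no zero-point energy, while a hydrogen moves in this step. The measure is gas-phase electronic energy, from the starting form. The step demands a climb of 16.4 kcal/mol to the saddle point. A single starting conformer stands behind the barrier. The guess for the barrier, 13.0 kcal/mol, proved 3.4 kcal/mol too low. Reversal faces a return barrier of 25.6 kcal/mol. The second minimum sits 9.2 kcal/mol below the first. The forecast of -3.0 kcal/mol for end minus start lay 6.2 kcal/mol too high.

The hydrogen comes first in the geometry. In the first minimum Rh5-H5 is 1.56 Å, at the transition state 1.62 Å. The forecast of 1.66 Å for Rh5-H5 in the transition structure lay 0.04 Å too long. C3-H5 is 1.57 Å at the transition state and 1.09 Å in the second minimum. The forecast of 1.63 Å for C3-H5 in the transition state lay 0.06 Å too long. The carbons around it complete the picture. At the transition state Rh5-C3 stands at 2.22 Å. Rh5-C2 is 2.13 Å at the saddle. C2-C3 is 1.40 Å in the first minimum, 1.44 Å at the transition state and 1.53 Å in the second minimum. The angle C2-Rh5-H5 measures 75° at the saddle point. The angle Rh5-H5-C3 measures 88° at the transition state. In the first minimum Rh5-C4 is 1.93 Å, at the transition state 1.96 Å, in the second minimum 1.87 Å. The end form carries C2 on Rh5 and C3 as a methyl group, alongside the phosphine and both carbonyls. Forms with the ligands rearranged were not computed. The remaining steps of the cycle were not computed.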